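I read the structures as drawn: `Cl[C:1]([CH:10]=[C:2]=[O:4])=[O:9].C1COC([CH:7]=[O:3])O1>>Cl[C:1]1=[CH:10][C:2](=[O:4])[O:3][C@@H:7](C2OCCO2)[O:9]1`. C1 carries a chlorine and the carbonyl oxygen O9. C10 bears one hydrogen and links C1 to C2. C2 is the ketene carbon, doubly bonded to O4. On the partner, C7 is an aldehyde carbon, doubly bonded to O3. C7 also carries a hydrogen and a ring carbon. That ring has five members, two of them oxygen atoms, and the drawing leaves it intact.

Now I commit to the bond changes. Two bonds must form: O9-C7 and C2-O3. C7-O3 drops to a single bond. O9-C1 drops to a single bond as well. C1-C10 rises to a double bond, and C10-C2 drops to a single bond. The chlorine stays on C1. The new ring in the product has six members.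

The step drawn here, read from left to right, is a [4+2] cycloaddition of an alpha-oxoketene with a carbonyl compound to a 1,3-dioxin-4-one.

Now I set out what is open. How high does the saddle point stand? How does that figure move as I pass from one kind of energy to the next? Where does the step end up?

Energies are given in electronic energy at ωB97M-V/def2-TZVP//B3LYP-D3(BJ)/def2-SVP in the gas phase, unless something else is named, and a barrier is counted from the separated molecules.

I start from the bare electronic energy. The saddle point carries a barrier in electronic energy above the separated molecules at ωB97M-V/def2-TZVP//B3LYP-D3(BJ)/def2-SVP in the gas phase that comes to 3.3 kcal/mol.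

Zero-point energy is my next stop. Here the step has a barrier in electronic energy with zero-point energy above the separated molecules at ωB97M-V/def2-TZVP//B3LYP-D3(BJ)/def2-SVP in the gas phase that comes to 5.3 kcal/mol.

Then I take enthalpy. The calculation gives a barrier in enthalpy above the separated molecules at ωB97M-V/def2-TZVP//B3LYP-D3(BJ)/def2-SVP in the gas phase that comes to 4.6 kcal/mol.

I move one stop further. The same saddle point now stands at a barrier in free energy (harmonic, 1 atm) above the separated molecules at ωB97M-V/def2-TZVP//B3LYP-D3(BJ)/def2-SVP in the gas phase that comes to 18.7 kcal/mol. I check that step at the geometry level too. Going from electronic energy to free energy (harmonic, 1 atm) at B3LYP-D3(BJ)/def2-SVP in the gas phase raises the barrier, counted from the separated molecules, by 15.4 kcal/mol.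

Next I change the treatment of the low modes. The step then has a barrier in free energy (low modes after Grimme, 1 atm) above the separated molecules at ωB97M-V/def2-TZVP//B3LYP-D3(BJ)/def2-SVP in the gas phase that comes to 19.3 kcal/mol.

One setting remains, and I define it before I use it. The standard state of a free energy for dissolved molecules is the reference concentration at which each species is taken to be present. I apply this change to each treatment of the modes in turn. The harmonic treatment brings a barrier in free energy (harmonic, 1 M) above the separated molecules at ωB97M-V/def2-TZVP//B3LYP-D3(BJ)/def2-SVP in the gas phase that comes to 16.8 kcal/mol. The other treatment brings a barrier in free energy (low modes after Grimme, 1 M) above the separated molecules at ωB97M-V/def2-TZVP//B3LYP-D3(BJ)/def2-SVP in the gas phase that comes to 17.4 kcal/mol.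

That leaves the end of the path. The step shows a -19.0 kcal/mol reaction energy in electronic energy between the minima at the two ends of the path at ωB97M-V/def2-TZVP//B3LYP-D3(BJ)/def2-SVP in the gas phase. The path also shows a -16.1 kcal/mol reaction energy in electronic energy between the minima at the two ends of the path at B3LYP-D3(BJ)/def2-SVP in the gas phase.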